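`[C:6](=[NH:7])=[CH2:9].O=[CH:8][NH2:5]`

Student: How much does the barrier of this step depend on the level at which I quote it?

Tutor: Begin with the bonds. C9-C8 forms and C6-N5 forms, while N5-C8 breaks. The two molecules are `[C:6](=[NH:7])=[CH2:9]` and `O=[CH:8][NH2:5]`, and the product is `[H]/[N:7]=[C:6](/[CH2:9][CH:8]=O)[NH2:5]`. Read the labels through: in the amide, the amino nitrogen N5 is bonded to the formyl carbon C8. In the partner, C6 stands in the middle, doubly bonded to N7 on one side and to the methylene carbon C9 on the other. In the product, N5 sits on C6 and the formyl carbon C8 sits on C9, so the C6-C9 unit has been inserted between N5 and C8. C9-C6 drops to a single bond in the drawn product. At the saddle point, four of the five labelled atoms form a ring, and a bond that changes only in its computed order lies outside that ring.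

All geometries were optimised at B3LYP-D3(BJ)/def2-SVP in the gas phase; every other level is a single point on those geometries. A word on bookkeeping: energies are given in electronic energy at B3LYP-D3(BJ)/def2-SVP in the gas phase, unless something else is named, and a barrier is counted from the separated molecules.

What is open, then? Which way does each of the other two levels shift the barrier, and by how much? How high is the barrier at each of the three?

The shifts come before the barriers. The calculation finds that in electronic energy in the gas phase, the change from B3LYP-D3(BJ)/def2-SVP to B3LYP/def2-SVP//B3LYP-D3(BJ)/def2-SVP raises the barrier, counted from the separated molecules, by 5.0 kcal/mol. For the third level, in electronic energy in the gas phase, the change from B3LYP-D3(BJ)/def2-SVP to M06-2X/def2-TZVP//B3LYP-D3(BJ)/def2-SVP raises the barrier, counted from the separated molecules, by 3.2 kcal/mol.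

Now the barriers themselves, in the same order of levels: on the geometries optimised at B3LYP-D3(BJ)/def2-SVP, the saddle point's and those of the minima on both sides, the barrier in electronic energy above the separated molecules in the gas phase comes to 42.5 kcal/mol at B3LYP-D3(BJ)/def2-SVP, 47.5 kcal/mol at B3LYP/def2-SVP and 45.6 kcal/mol at M06-2X/def2-TZVP.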